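The question is how high the barrier of the step `C[CH2:3][OH:7].C[C:2](c1cccc(C(F)(F)F)c1)=[O:5]>>C[CH:3]=[O:7].C[C@@H:2](c1cccc(C(F)(F)F)c1)[OH:5]` comes out at three levels of theory.

The bonds to be made are H3-C2 and H7-O5; the bonds to be broken are H3-C3 and O7-H7. Read off the drawing, H3 leaves C3 of the alcohol `C[CH2:3][OH:7]` for C2 of the ketone `C[C:2](=[O:5])c1cccc(C(F)(F)F)c1`, and H7 leaves O7 for O5. On the alcohol's side, C3-O7 rises to a double bond, which gives the aldehyde `CC=O`. On the ketone's side, C2-O5 drops to a single bond. C2 carries a methyl group and a benzene ring with a trifluoromethyl group, and it ends up in the alcohol `C[C@H](O)c1cccc(C(F)(F)F)c1`. As drawn, from left to right, this step is an uncatalysed transfer of two hydrogens from an alcohol to a carbonyl group.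

The saddle point and the minima on both sides were optimised at B3LYP-D3(BJ)/def2-SVP. The two other levels, B3LYP/def2-SVP and M06-2X/6-311+G(d,p), are single points on those structures. The first is the geometry's own level with the dispersion term left out; the second brings another functional and another basis set. What barrier does each of the three levels give for this saddle point? What reaction energy does each give? How far, and in which direction, does each single-point barrier stand from the barrier at the geometry's own level?

Here the level is B3LYP-D3(BJ)/def2-SVP in the gas phase, energies are told in electronic energy and a barrier is measured from the separated molecules, save where something else is named. The geometry's own level yields a barrier that comes to 22.6 kcal/mol above the separated molecules, in electronic energy at B3LYP-D3(BJ)/def2-SVP in the gas phase. For the first single point the calculation has a barrier that comes to 28.3 kcal/mol above the separated molecules, in electronic energy at B3LYP/def2-SVP//B3LYP-D3(BJ)/def2-SVP in the gas phase. For the second single point it returns a barrier that comes to 30.0 kcal/mol above the separated molecules, in electronic energy at M06-2X/6-311+G(d,p)//B3LYP-D3(BJ)/def2-SVP in the gas phase.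

Now the reaction energies, in the same order of levels. The geometry's own level yields a reaction energy that comes to 4.8 kcal/mol between the separate, relaxed molecules of the two sides, in electronic energy at B3LYP-D3(BJ)/def2-SVP in the gas phase. The first single point has a reaction energy that comes to 5.2 kcal/mol between the separate, relaxed molecules of the two sides, in electronic energy at B3LYP/def2-SVP//B3LYP-D3(BJ)/def2-SVP in the gas phase. The second single point returns a reaction energy that comes to 3.8 kcal/mol between the separate, relaxed molecules of the two sides, in electronic energy at M06-2X/6-311+G(d,p)//B3LYP-D3(BJ)/def2-SVP in the gas phase.

The differences between levels come last, again in that order. What does the dispersion term do to the barrier? At B3LYP-D3(BJ)/def2-SVP, in electronic energy, the D3(BJ) dispersion term lowers the barrier, counted from the separated molecules, by 5.7 kcal/mol. And how far does the second single point stand from the geometry's own level? Set against B3LYP-D3(BJ)/def2-SVP, M06-2X/6-311+G(d,p)//B3LYP-D3(BJ)/def2-SVP raises the barrier, counted from the separated molecules, by 7.4 kcal/mol; both barriers are in electronic energy in the gas phase.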